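The bonds to make and to reduce in `CC(=O)[C:7]#[N+:9][N-:4]C.Cl[C:2]#[CH:6]>>CC(=O)[c:7]1[n:9][n:4](C)[cH:6][c:2]1Cl`: C7-C2 and N4-C6 are new, while C7-N9 and C2-C6 stay as bonds of reduced order. As drawn, from left to right, this step is a 1,3-dipolar cycloaddition of a nitrile imine to an alkyne.

The nitrile imine is `C[N-:4][N+:9]#[C:7]C(C)=O`. Reading along its chain: an acetyl group on C7, C7 triple-bonded to N9, N9 singly bonded to N4, and a methyl group on N4. N9 carries the formal plus charge and N4 the formal minus charge, and the molecule as a whole is neutral. C7 has no hydrogen; its two neighbours are the acetyl carbon and N9. The alkyne is `[CH:6]#[C:2]Cl`, two carbons joined by a triple bond: C2 bears the chlorine and C6 bears the hydrogen. It has no formal charges.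

The pairing as drawn goes end to end. C7, the carbon end of the chain, takes C2, the chlorine-bearing carbon, and that is the new bond C7-C2. N4, the nitrogen end of the chain, takes C6, the hydrogen-bearing carbon, and that is the new bond N4-C6. N9, in the middle of the chain, gets no new partner. No atom leaves, and no bond is lost outright. With the ring drawn in alternating single and double bonds, C7-N9 drops to a double bond, and C2-C6 drops to a double bond.

The product `CC(=O)[c:7]1[n:9][n:4](C)[cH:6][c:2]1Cl` has one new five-membered ring, made of C7, N9, N4, C6 and C2, and no formal charges: C7 bears the acetyl group, C2 the chlorine, C6 the hydrogen and N4 the methyl group.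

Both barriers count from the separated molecules, at B3LYP-D3(BJ)/def2-SVP, with geometries and harmonic frequencies of that level, as ideal gases at 298.15 K and 1 atm each; in this class two molecules meet at the saddle point. Added here are the changes in zero-point energy and thermal enthalpy and the entropy term, which is minus the temperature times the change in entropy. The barrier goes from 6.9 kcal/mol in electronic energy to 18.4 kcal/mol in free energy: by +11.5 kcal/mol. The entropy term alone comes to +11.6 kcal/mol: at the saddle point two molecules move as one unit, and free motion has turned into vibration. 108 reactions of the class are counted: their median correction is +12.3 kcal/mol, and four of five run from +11.3 kcal/mol to +13.9 kcal/mol; here it lies inside that range. A margin of 1.6 kcal/mol around the electronic barrier plus 12.3 kcal/mol took in at least four in five of these reactions: keep it for a further reaction. This reaction's own sum, 19.2 kcal/mol, misses the computed 18.4 kcal/mol by 0.8 kcal/mol: inside the margin.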